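In `C[C:2]#[N+:7][CH2-:5].COC(=O)O[CH:6]=[CH2:8]>>COC(=O)O[C@H:6]1[CH2:5][N:7]=[C:2](C)[CH2:8]1`, two bonds have to be made, C2-C8 and C5-C6, and none has to be broken. The step drawn here, read from left to right, is a 1,3-dipolar cycloaddition of a nitrile ylide to an alkene. What are the two molecules? On the left stands `[CH2-:5][N+:7]#[C:2]C`, the ylide: C2 carries a methyl group and is triply bonded to N7, which bears the positive charge, and N7 is bonded to C5, a methylene carbon with the negative charge. Its partner is `[CH2:8]=[CH:6]OC(=O)OC`, vinyl methyl carbonate: C6 bears one hydrogen and the carbonate oxygen, and C8 is the methylene end of the alkene. The alkene bond C8-C6 drops to a single bond. And what do you get? The product `COC(=O)O[C@H:6]1[CH2:5][N:7]=[C:2](C)[CH2:8]1` is a five-membered ring of C2, N7, C5, C6 and C8, with a double bond between C2 and N7 and with no formal charge. As drawn, C6 is a stereocentre of the product, with the carbonate oxygen on it. Every structure stays as optimised in the gas phase; a solvent model changes the energy alone; all barriers rest on electronic energies from B3LYP-D3(BJ)/def2-SVP; the zero of every barrier is the separated molecules. This step's barrier is 3.2 kcal/mol in the gas phase and 3.8 kcal/mol in a conductor-like polarizable continuum model of toluene, and the shift is +0.6 kcal/mol. Across the 166 steps counted in this class, the same change of medium shifts the barrier by +1.0 kcal/mol in the median, and by +0.5 kcal/mol to +1.5 kcal/mol in eight of ten; this step belongs to those counted and lies within that span. When a further step of the class is taken up, the barrier in the gas phase plus 1.0 kcal/mol serves as the estimate of the one in the conductor-like model of toluene, plus or minus 0.5 kcal/mol, the farthest that the span runs from its median; the margin is on the shift alone, not on how true the continuum model is. On the present step 3.2 kcal/mol plus 1.0 kcal/mol comes out at 4.2 kcal/mol, and the calculation in the conductor-like model of toluene has 3.8 kcal/mol, a distance of 0.4 kcal/mol, inside the margin; without the 1.0 kcal/mol of the rule the gap is 0.6 kcal/mol.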